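A: In `N#C/[CH:3]=[CH:7]/[CH2:9][Si:8](F)(F)F>>N#C[C@@H:3]([CH:7]=[CH2:9])[Si:8](F)(F)F`, Si8-C3 forms and Si8-C9 breaks.

B: What else changes in the drawing?

A: C9-C7 rises to a double bond and C7-C3 drops to a single bond. The trifluorosilyl group leaves the methylene end at C9 and arrives at C3, the carbon that bears the cyano group. C3 then carries four different groups: hydrogen, the cyano group, the vinyl group and the trifluorosilyl group.

B: How would you name the step?

A: The step drawn here, read from left to right, is a 1,3-silyl shift of an allylsilane.

B: Then the questions are plain. How high is the barrier? From which starting point is it counted? What happens to the number when the level or the medium changes? And where does the step lead?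

A: We need a convention before any number. The level is ωB97M-V/def2-TZVP//B3LYP-D3(BJ)/def2-SVP in the gas phase and the energies are given in electronic energy, unless something else is named; a barrier is counted from the reactant at its lowest located minimum.

B: Then how high is the climb from the reactant to the saddle point?

A: The calculation finds a barrier in electronic energy above the reactant at its lowest located minimum at ωB97M-V/def2-TZVP//B3LYP-D3(BJ)/def2-SVP in the gas phase that comes to 47.0 kcal/mol.

B: The path also has its own minimum at the reactant end. What does a count from there give?

A: That count comes out as a barrier in electronic energy above the minimum at the reactant end of the path at ωB97M-V/def2-TZVP//B3LYP-D3(BJ)/def2-SVP in the gas phase that comes to 47.0 kcal/mol.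

B: Now hold the structures and change the level. What do the other levels give?

A: Keeping the structures of the saddle point and of the minima on both sides as B3LYP-D3(BJ)/def2-SVP gave them, the barrier in electronic energy above the reactant at its lowest located minimum in the gas phase is 47.2 kcal/mol at B3LYP-D3(BJ)/def2-SVP, 49.5 kcal/mol at B3LYP/6-31G(d), 45.0 kcal/mol at PBE0-D3(BJ)/def2-TZVP, 48.6 kcal/mol at ωB97X-D/def2-TZVP and 47.0 kcal/mol at ωB97M-V/def2-TZVP.

B: Take them one at a time against the level of the geometries, starting with the one that has the small basis set.

A: In that case, going from B3LYP-D3(BJ)/def2-SVP to B3LYP/6-31G(d)//B3LYP-D3(BJ)/def2-SVP, in electronic energy in the gas phase, raises the barrier, counted from the reactant at its lowest located minimum, by 2.3 kcal/mol (this shift includes the effect of dropping the dispersion correction).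

B: And the next one?

A: Here, going from B3LYP-D3(BJ)/def2-SVP to PBE0-D3(BJ)/def2-TZVP//B3LYP-D3(BJ)/def2-SVP, in electronic energy in the gas phase, lowers the barrier, counted from the reactant at its lowest located minimum, by 2.2 kcal/mol.

B: The remaining hybrid with a range separation?

A: For that one, going from B3LYP-D3(BJ)/def2-SVP to ωB97X-D/def2-TZVP//B3LYP-D3(BJ)/def2-SVP, in electronic energy in the gas phase, raises the barrier, counted from the reactant at its lowest located minimum, by 1.4 kcal/mol.

B: Last comes the medium. What do the continuum models do to the barrier?

A: With the first model of this solvent, going from the gas phase to a conductor-like polarizable continuum model of acetonitrile at B3LYP-D3(BJ)/def2-SVP, in electronic energy, lowers the barrier, counted from the reactant at its lowest located minimum, by 1.8 kcal/mol. With the second, going from the gas phase to the SMD (solvation model based on density) continuum model of acetonitrile at B3LYP-D3(BJ)/def2-SVP, in electronic energy, lowers the barrier, counted from the reactant at its lowest located minimum, by 1.9 kcal/mol.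

B: And the other solvent?

A: For that one, going from the gas phase to the SMD (solvation model based on density) continuum model of toluene at B3LYP-D3(BJ)/def2-SVP, in electronic energy, moves the barrier, counted from the reactant at its lowest located minimum, by 0.5 kcal/mol, which counts as about the same.

B: Where does the step lead?

A: The geometry level gives a 7.4 kcal/mol reaction energy in electronic energy between the minima at the two ends of the path at B3LYP-D3(BJ)/def2-SVP in the gas phase. The path has a 6.3 kcal/mol reaction energy in electronic energy between the minima at the two ends of the path at ωB97M-V/def2-TZVP//B3LYP-D3(BJ)/def2-SVP in the gas phase.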